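Task: follow the step `CC(=O)/[C:4](C)=[S+:2]/[O-:1].FC[C:5]#[CH:3]>>CC(=O)[C@@:4]1(C)[S:2][O:1][C:5](CF)=[CH:3]1` along its path from the reactant end to the product end, and give its barrier and its reaction energy.

The reacting carbon of the sulfine `CC(=O)/[C:4](C)=[S+:2]/[O-:1]` is C4, which carries a methyl group and an acetyl group beside its double bond to S2. S2 bears the formal positive charge, and O1, bonded to S2, bears the formal negative charge. In the alkyne `FC[C:5]#[CH:3]`, C5 carries the fluoromethyl group, and C3 at the other end of the triple bond carries a hydrogen. As drawn, from left to right, this step is a 1,3-dipolar cycloaddition of a sulfine (a thiocarbonyl oxide) to an alkyne. This sulfine has two forms, and this step starts from the one with the larger group on carbon across from the oxygen; its barrier and reaction energy count from that form alone.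

Reading the product `CC(=O)[C@@:4]1(C)[S:2][O:1][C:5](CF)=[CH:3]1` atom by atom gives the ring C4, S2, O1, C5, C3, five atoms in all. Two bonds form: C4-C3 joins the carbon with the acetyl group to the carbon with the hydrogen, and O1-C5 joins the oxygen to the carbon with the fluoromethyl group. C4-S2 drops to a single bond. C3-C5 is drawn triple on the left and double on the right. S2-O1 is drawn as a single bond on both sides, and the formal charges on S2 and O1 are absent from the product as drawn. C4 keeps its methyl and acetyl groups and is a stereocentre in the product, with S2 and C3 as its ring neighbours. The acetyl group is drawn alike on both sides.

Two conventions apply to what comes next. Unless the sentence names something else, read every energy as electronic energy at B3LYP-D3(BJ)/def2-SVP in the gas phase and every barrier as measured from the complex of the two partners. By bond order is meant the Wiberg bond order in the IAO basis, by charge the IAO charge. Along the path the bonds change in one stage.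

Where does the transition state lie? The transition state comes at 37% of the stretch of the path in which the bonds change. The two bonds to look at there are C4-C3 and O1-C5: the point at 37% of the stretch of the path in which the bonds change has an electronic energy at B3LYP-D3(BJ)/def2-SVP in the gas phase of 19.3 kcal/mol above the complex of the two partners, with 2.15 Å for C4-C3 (bond order 0.37), 2.19 Å for O1-C5 (0.28).

How high is the barrier? The calculation gives a barrier of 19.3 kcal/mol in electronic energy above the complex of the two partners at B3LYP-D3(BJ)/def2-SVP in the gas phase. Beside it stands a barrier of 26.5 kcal/mol in electronic energy above the complex of the two partners at ωB97M-V/def2-TZVP//B3LYP-D3(BJ)/def2-SVP in the gas phase.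

Is this transition state early or late? Early or late is judged here by the bond orders: on average the two forming bonds have come 31% of their way at the transition state (early under 40%, late over 60%), which makes it early; the place on the way, in per cent of the stretch, is a second measure. At the transition state the reacting atoms form a ring of five atoms, and the acetyl group is s-trans: its oxygen lies on the side of its bond to C4 away from the double bond C4-S2.

Again C4-C3 and O1-C5 are the bonds to look at: the point at 97% of the stretch of the path in which the bonds change has an electronic energy at B3LYP-D3(BJ)/def2-SVP in the gas phase of 35.0 kcal/mol below the complex of the two partners, with 1.57 Å for C4-C3 (bond order 0.96), 1.44 Å for O1-C5 (0.98). The path goes on beyond the point at 97% of that stretch: the energy there is still 20.0 kcal/mol above the minimum at the product end of the path. The step has a -55.0 kcal/mol reaction energy in electronic energy between the minima at the two ends of the path at B3LYP-D3(BJ)/def2-SVP in the gas phase. A basis as small as def2-SVP describes oxidised sulfur poorly. On the same geometries the more reliable ωB97M-V/def2-TZVP gives this step a reaction energy of -46.9 kcal/mol.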